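`c1cc([C:5](=[CH2:1])/[CH:2]=[CH:8]\[CH3:7])ccn1`

Which groups sit on or next to the reacting atoms? C5 carries a pyridine ring, joined through the ring carbon opposite the nitrogen, and it is double-bonded to C1, a terminal methylene. Its third neighbour is C2, which is double-bonded to C8. C2 and C8 each bear one hydrogen. C8 also bears the methyl carbon C7, and one of the three hydrogens on C7 is named H7. As drawn, C5 and C7 stand cis across the C2-C8 double bond.

What is the change as drawn? The reaction is `c1cc([C:5](=[CH2:1])/[CH:2]=[CH:8]\[CH3:7])ccn1>>c1cc(/[C:5]([CH3:1])=[CH:2]/[CH:8]=[CH2:7])ccn1`. As drawn, from left to right, this step is a [1,5]-sigmatropic hydrogen shift.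

Between which atoms does the hydrogen pass? H7 starts on C7 and ends on C1. These two carbons are the ends of an unbranched run of five carbons: C7, C8, C2, C5 and C1.

Which bonds change along that run? H7-C7 breaks and H7-C1 forms. C5-C1 drops to a single bond, and C2-C5 rises to a double bond. C8-C2 drops to a single bond, and C7-C8 rises to a double bond. The pyridine ring takes part in none of these changes.

What is new in the product? C5 now bears a methyl group, C1, beside the pyridine ring, and C8 ends in a terminal methylene, C7. The pyridine ring and C8 stand trans across the new C2-C5 double bond as drawn.

Both barriers are electronic energies in the gas phase, counted from the reactant at its lowest located minimum, on geometries from B3LYP-D3(BJ)/def2-SVP. +0.6 kcal/mol: by so much this step's barrier moves from B3LYP/def2-SVP, 32.0 kcal/mol, to B3LYP-D3(BJ)/def2-SVP, 32.6 kcal/mol. For that change the class's median is -1.2 kcal/mol over 502 steps computed alike; eight of ten lie between -2.9 kcal/mol and +0.6 kcal/mol; this step lies at the upper edge of that span. For a next step of this class computed alike: add the class's median to the barrier at B3LYP/def2-SVP and allow for 1.8 kcal/mol: so near the sum came to the barrier at B3LYP-D3(BJ)/def2-SVP in eight of ten or more of these steps. On this step itself 32.0 kcal/mol with the median added gives 30.8 kcal/mol, 1.8 kcal/mol from the 32.6 kcal/mol at B3LYP-D3(BJ)/def2-SVP: within that allowance.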